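Before any number, which bonds have to be made and which broken? In `C/[CH:5]=[CH:3]/[CH2:1][CH2:9]/[CH:2]=[CH:4]/F` one bond forms, C5-C4, between the two outer alkene carbons, and one bond breaks, C1-C9, the link between the two methylene groups in the middle of the chain. C5-C3 drops to a single bond and C2-C4 drops to a single bond, while C3-C1 rises to a double bond and C9-C2 rises to a double bond. What comes out is `C[C@H:5]([CH:3]=[CH2:1])[C@H:4](F)[CH:2]=[CH2:9]`, with the methyl group on C5 and the fluorine on C4, now on neighbouring carbons.

What shape does the saddle point take? The reacting atoms form a ring of six atoms there, a chair. The saddle point and the minima on both sides were optimised at B3LYP-D3(BJ)/def2-SVP, and every other level named below is a single point on those geometries.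

What has to be fixed before a barrier means anything? The convention: energies are given in electronic energy at B3LYP-D3(BJ)/def2-SVP in the gas phase, unless something else is named, and a barrier is counted from the reactant at its lowest located minimum.

How high is the barrier, then, and what does each of the other levels make of it? Computed with the two basis sets in turn and then at the third level, on the geometries optimised at B3LYP-D3(BJ)/def2-SVP, the saddle point's and those of the minima on both sides, the barrier in electronic energy above the reactant at its lowest located minimum in the gas phase comes to 33.6 kcal/mol at B3LYP-D3(BJ)/def2-SVP, 34.1 kcal/mol at B3LYP-D3(BJ)/def2-TZVP and 36.5 kcal/mol at M06-2X/6-31G(d).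

Where does the product lie against the reactant? The geometry's own level yields a reaction energy of 1.1 kcal/mol in electronic energy between the separate, relaxed molecules of the two sides at B3LYP-D3(BJ)/def2-SVP in the gas phase. With the second basis set the result is a reaction energy of 1.4 kcal/mol in electronic energy between the separate, relaxed molecules of the two sides at B3LYP-D3(BJ)/def2-TZVP//B3LYP-D3(BJ)/def2-SVP in the gas phase. The third level has a reaction energy of 0.2 kcal/mol in electronic energy between the separate, relaxed molecules of the two sides at M06-2X/6-31G(d)//B3LYP-D3(BJ)/def2-SVP in the gas phase.

How far does each barrier stand from that of the geometry's own level? For the change of basis set, in electronic energy in the gas phase, the change from B3LYP-D3(BJ)/def2-SVP to B3LYP-D3(BJ)/def2-TZVP//B3LYP-D3(BJ)/def2-SVP moves the barrier, counted from the reactant at its lowest located minimum, by 0.6 kcal/mol, which counts as about the same. For the third level, in electronic energy in the gas phase, the change from B3LYP-D3(BJ)/def2-SVP to M06-2X/6-31G(d)//B3LYP-D3(BJ)/def2-SVP raises the barrier, counted from the reactant at its lowest located minimum, by 3.0 kcal/mol.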